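Question: how does the four-atom exchange between `C=C(N)N` and `C=CN` run from the reactant end to the product end, where does its transition state lie, and how high is the barrier?

Start with the groups on the reacting atoms. In `N[C:5](N)=[CH2:9]` the carbon C5 carries two amino groups and is doubly bonded to the methylene carbon C9. In `C=[CH:6][NH2:2]` the carbon C6 is part of a vinyl group and carries the amino nitrogen N2. The product `C=[CH:6][CH2:9][C:5](N)(N)[NH2:2]` keeps that vinyl group. Its C6 is now attached to C9, and C5 bears three amino groups, one of them N2. Reading the two sides against each other, C9-C6 forms, C5-N2 forms and N2-C6 breaks, while C5-C9 drops to a single bond. The reacting atoms C5, C9, C6 and N2 make up a ring of four atoms at the transition state.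

What would one expect from these structures alone? The forecaster reasoned that a thermal exchange of a sigma bond with a pi bond over four centres should be electronically disfavoured. It reasoned that the bond to be given up is a vinylic carbon-nitrogen bond, which it thought strong through conjugation of the nitrogen lone pair with the alkene. The forecaster thought that nothing makes C6 or C5 a good electrophile, since both amino groups should push electron density onto C9. A very high barrier was therefore expected. On the sequence, the forecaster argued that C9 could reach C6 only as the nitrogen loosens, so that N2-C6 should change before C5-N2. The transition state was expected to be late, with the carbon-nitrogen bond already stretched. Behind the saddle the path should run in two stages.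

Now the path itself, with two conventions set down beforehand. For the energies, what follows is electronic energy at B3LYP-D3(BJ)/def2-SVP in the gas phase wherever nothing else is named, with each barrier counted from the complex of the two partners. For the bonds, by bond order is meant the Wiberg bond order in the IAO basis, by charge the IAO charge.

The place to look at in the opening part of the stretch is the contact between the two carbon atoms, set beside the two bonds to nitrogen: 25% into the stretch of the path in which the bonds change, the electronic energy at B3LYP-D3(BJ)/def2-SVP in the gas phase stands at 48.0 kcal/mol above the complex of the two partners; C9-C6 is 1.89 Å long (bond order 0.48), C5-N2 is 2.58 Å long (0.03), N2-C6 is 1.47 Å long (0.99). As for the sequence of the carbon-carbon bond and the new bond to nitrogen, along the path C9-C6 changes before C5-N2. The same question can be put for the bond that is given up, and here along the path C9-C6 changes before N2-C6. The forecaster's guess that C9 could reach C6 only as the nitrogen loosens therefore does not hold. That leaves the two bonds at nitrogen. The blind forecast that N2-C6 would change before C5-N2 along the path stays open: the calculation does not settle it.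

Next comes the top of the profile. In the calculation the transition state comes at 59% of the stretch of the path in which the bonds change. On its position, the blind forecast that the transition state would be late does not hold: judged by how far the bond changes have come, the transition state is central. The height of the saddle is a barrier in electronic energy above the complex of the two partners at B3LYP-D3(BJ)/def2-SVP in the gas phase that comes to 65.2 kcal/mol. A single-point energy on the same geometries yields a barrier in electronic energy above the complex of the two partners at ωB97M-V/def2-TZVP//B3LYP-D3(BJ)/def2-SVP in the gas phase that comes to 64.3 kcal/mol. The blind forecast of 58.0 kcal/mol for the barrier in electronic energy above the complex of the two partners at B3LYP-D3(BJ)/def2-SVP in the gas phase came out 7.2 kcal/mol too low.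

Beyond the saddle, what remains to look at is where N2 has come to rest between its two carbon neighbours. At the product end, 99% into the stretch of the path in which the bonds change, the electronic energy at B3LYP-D3(BJ)/def2-SVP in the gas phase stands at 15.9 kcal/mol above the complex of the two partners; C9-C6 is 1.51 Å long (bond order 1.02), C5-N2 is 1.56 Å long (0.91), N2-C6 is 2.28 Å long (0.07). Concerning the shape of the whole path, the blind forecast that the path would run in two stages does not hold: the path has a single stage.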